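`COC(OC)[C:8]1=[C:2](C#N)[C@H:4]2O[C@@H:5]1[CH:9]=[CH:1]2`

When people quote the barrier for this step, which number do they mean?

The bonds to name are C4-C2 and C5-C8, in the step as drawn: `COC(OC)[C:8]1=[C:2](C#N)[C@H:4]2O[C@@H:5]1[CH:9]=[CH:1]2>>COC(OC)[C:8]#[C:2]C#N.o1[cH:4][cH:1][cH:9][cH:5]1`. Both of them break, and the bridging oxygen stays on C4 and C5 to become the ring oxygen of the furan. The dimethoxymethyl group on C8 and the cyano group on C2 leave with the alkyne. C8-C2 is drawn double on the left and triple on the right. On the furan side, C4-C1 rises to a double bond, C9-C5 rises to a double bond and C1-C9 drops to a single bond. The step drawn here, read from left to right, is a retro-Diels-Alder loss of an alkyne from a 7-oxanorbornadiene to a furan.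

How high is the climb to the saddle point of this step? How many figures can that one saddle point carry, and what separates them?

A convention comes first: unless something else is named, an energy here is an electronic energy at ωB97M-V/def2-TZVP on geometries from B3LYP-D3(BJ)/def2-SVP in the gas phase, and a barrier is counted from the reactant at its lowest located minimum. For this saddle point the calculation finds a barrier in electronic energy above the reactant at its lowest located minimum at ωB97M-V/def2-TZVP//B3LYP-D3(BJ)/def2-SVP in the gas phase that comes to 40.1 kcal/mol.

Now change the kind of energy, one term at a time. Zero-point energy is the vibrational energy that a molecule keeps even in its lowest state. With that term included, the saddle point shows a barrier in electronic energy with zero-point energy above the reactant at its lowest located minimum at ωB97M-V/def2-TZVP//B3LYP-D3(BJ)/def2-SVP in the gas phase that comes to 37.8 kcal/mol. Next comes a barrier in enthalpy above the reactant at its lowest located minimum at ωB97M-V/def2-TZVP//B3LYP-D3(BJ)/def2-SVP in the gas phase that comes to 38.4 kcal/mol. Turning to free energy, we have a barrier in free energy (harmonic, 1 atm) above the reactant at its lowest located minimum at ωB97M-V/def2-TZVP//B3LYP-D3(BJ)/def2-SVP in the gas phase that comes to 36.7 kcal/mol. Treating the low modes differently gives a barrier in free energy (low modes after Grimme, 1 atm) above the reactant at its lowest located minimum at ωB97M-V/def2-TZVP//B3LYP-D3(BJ)/def2-SVP in the gas phase that comes to 37.0 kcal/mol. Moving the standard state gives a barrier in free energy (harmonic, 1 M) above the reactant at its lowest located minimum at ωB97M-V/def2-TZVP//B3LYP-D3(BJ)/def2-SVP in the gas phase that comes to 36.7 kcal/mol. Its low-mode counterpart is a barrier in free energy (low modes after Grimme, 1 M) above the reactant at its lowest located minimum at ωB97M-V/def2-TZVP//B3LYP-D3(BJ)/def2-SVP in the gas phase that comes to 37.0 kcal/mol.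

Now keep the geometries and change the level. The barrier in electronic energy above the reactant at its lowest located minimum in the gas phase, always with the saddle point and the minima on both sides as optimised at B3LYP-D3(BJ)/def2-SVP, comes to 31.6 kcal/mol at B3LYP-D3(BJ)/def2-SVP, 30.8 kcal/mol at B3LYP-D3(BJ)/def2-TZVP, 35.4 kcal/mol at M06-2X/def2-TZVP, 36.9 kcal/mol at PBE0-D3(BJ)/def2-TZVP and 40.1 kcal/mol at ωB97M-V/def2-TZVP. Set against the level that made the geometries, the shifts come one by one. Going from B3LYP-D3(BJ)/def2-SVP to B3LYP-D3(BJ)/def2-TZVP//B3LYP-D3(BJ)/def2-SVP, in electronic energy in the gas phase, moves the barrier, counted from the reactant at its lowest located minimum, by 0.8 kcal/mol, which counts as about the same. Going from B3LYP-D3(BJ)/def2-SVP to M06-2X/def2-TZVP//B3LYP-D3(BJ)/def2-SVP, in electronic energy in the gas phase, raises the barrier, counted from the reactant at its lowest located minimum, by 3.8 kcal/mol. In the same comparison, going from B3LYP-D3(BJ)/def2-SVP to PBE0-D3(BJ)/def2-TZVP//B3LYP-D3(BJ)/def2-SVP, in electronic energy in the gas phase, raises the barrier, counted from the reactant at its lowest located minimum, by 5.3 kcal/mol.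

Where does the step lead? The step has a 9.9 kcal/mol reaction energy in electronic energy between the minima at the two ends of the path at B3LYP-D3(BJ)/def2-SVP in the gas phase. It has a 15.5 kcal/mol reaction energy in electronic energy between the minima at the two ends of the path at ωB97M-V/def2-TZVP//B3LYP-D3(BJ)/def2-SVP in the gas phase.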